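The forecaster pictured an allyl group passing from boron to the carbonyl carbon while the carbonyl oxygen closes onto boron. It reasoned that the changes would be coupled through one cyclic array of reacting atoms.

What did it make of the groups on those atoms? The forecaster reasoned that the two ring oxygens on boron would temper its appetite for the carbonyl oxygen, but that an open site on boron should remain. The forecaster judged the aldehyde to be the smallest and most reactive of its kind, and the allyl group, being unsubstituted, was expected to add no penalty. A low barrier was therefore expected.

How should the saddle point look? The forecaster argued that a strong boron-oxygen bond would replace a weaker boron-carbon bond, so that the step should release much energy. From this it inferred that the transition state would lie toward the reactant side. The boron-oxygen contact was expected to be the one that organizes the ring and hence to be already close, while the breaking boron-carbon bond should be stretched only a little from its normal length.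

Which molecule is which? In the reaction `C1CO[B:8]([CH2:7][CH:2]=[CH2:5])O1.[CH2:1]=[O:4]>>C1CO[B:8]([O:4][CH2:1][CH2:5][CH:2]=[CH2:7])O1`, partner A is `[CH2:5]=[CH:2][CH2:7][B:8]1OCCO1`, which bears C2, C5, C7 and B8, and partner B is `[CH2:1]=[O:4]`, which bears C1 and O4. As drawn, C5-C1 forms, B8-O4 forms and C7-B8 breaks, while C1-O4 and C2-C5 drop to single bonds, and the product carries its double bond between C2 and C7.

What shape does the located saddle point have? The reacting atoms form a ring of six atoms in a chair, and the vibrational analysis shows a single imaginary frequency of 139i cm-1. Within that motion, of the stretching of the three forming and breaking bonds in the imaginary mode, C5-C1 makes up 78%.

How close has oxygen come to boron? The optimised structure has B8-O4 at 1.65 Å at the transition state, against B8-O4 at 1.35 Å at the product end of the path. The blind forecast of 1.65 Å for B8-O4 at the transition state is exactly the calculated value and counts as a hit.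

How far has the allyl group let go of boron? The same structure shows C7-B8 at 1.67 Å, to be set beside C7-B8 at 1.58 Å at the reactant end of the path. On this length, the blind forecast of 1.75 Å for C7-B8 at the transition state is 0.08 Å longer than the calculated value and counts as a hit.

Where is the carbon-carbon bond? The geometry places C5-C1 at 2.44 Å, while the finished bond appears as C5-C1 at 1.53 Å at the product end of the path.

How far along are the bonds when counted by bond order? For what comes next, the charges are IAO charges and the bond orders are of Wiberg's kind, in the IAO basis, at B3LYP-D3(BJ)/def2-SVP. By this count B8-O4 has made 48% of its change in bond order at the transition state, and C5-C1 has made 20% of its change in bond order. For the breaking bond, C7-B8 has made 18% of its change in bond order. Over all of them, the three forming and breaking bonds have made 29% of their change in bond order on average. As to the position of the saddle point, the blind forecast that the transition state would be early holds: this is an early transition state.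

What does it cost to reach this geometry? A word on conventions: barriers are counted from the separated molecules; unless something else is named they are given in electronic energy, in the gas phase, at ωB97M-V/def2-TZVP//B3LYP-D3(BJ)/def2-SVP. The deformation analysis assigns 23.2 kcal/mol of electronic energy to distort partner A into its transition-state shape at B3LYP-D3(BJ)/def2-SVP in the gas phase. For the aldehyde it is 3.6 kcal/mol of electronic energy to distort partner B into its transition-state shape at B3LYP-D3(BJ)/def2-SVP in the gas phase. Against these stands an electronic interaction energy of -29.5 kcal/mol between the two distorted partners at the transition state at B3LYP-D3(BJ)/def2-SVP in the gas phase.

How high is the barrier? At the level of the geometry the calculation gives a -2.8 kcal/mol barrier in electronic energy above the separated molecules at B3LYP-D3(BJ)/def2-SVP in the gas phase. The single point on that geometry yields a 1.6 kcal/mol barrier in electronic energy above the separated molecules at ωB97M-V/def2-TZVP//B3LYP-D3(BJ)/def2-SVP in the gas phase. Regarding this height, the blind forecast of 11.0 kcal/mol for the barrier in electronic energy above the separated molecules at ωB97M-V/def2-TZVP//B3LYP-D3(BJ)/def2-SVP in the gas phase lies 9.4 kcal/mol over the calculated value.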